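How can one saddle point carry several barriers, and which of them belongs to this step?

Take the bonds to be made and broken in the step as drawn, `COC[NH2+:9][BH3-:7].C/[N:5]=[CH:2]/CC(F)(F)F>>COC[NH:9][BH2:7].C[NH:5][CH2:2]CC(F)(F)F`: H9-N5 and H7-C2 form, H9-N9 and B7-H7 break. C2-N5 drops to a single bond. H9 passes from N9 to N5, and H7 passes from B7 to C2. N9 bears a methoxymethyl group and is bonded to B7. N5 bears a methyl group, and C2 carries a methylene that holds the trifluoromethyl group. As drawn, N9 has a formal positive charge and B7 a formal negative one, and both are neutral in the product. As drawn, from left to right, this step is a transfer of two hydrogens from an amine borane to an imine.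

So the questions are these. How high does the saddle point stand? Where does that height go when the kind of energy changes? And from which starting point is it counted?

Fix one convention for the moment: the level is ωB97M-V/def2-TZVP//B3LYP-D3(BJ)/def2-SVP in the gas phase, the energies are given in electronic energy and a barrier is counted from the separated molecules, unless something else is named. The calculation places the saddle point at a barrier of 14.7 kcal/mol above the separated molecules, in electronic energy at ωB97M-V/def2-TZVP//B3LYP-D3(BJ)/def2-SVP in the gas phase.

Now change only the kind of energy, beginning from that bare electronic energy. The zero-point vibrations enter with a barrier of 13.4 kcal/mol above the separated molecules, in electronic energy with zero-point energy at ωB97M-V/def2-TZVP//B3LYP-D3(BJ)/def2-SVP in the gas phase. The enthalpy of activation is the heat content of the saddle point minus that of the starting state, with the vibrational energy and the pressure-volume term counted in. For this step it appears as a barrier of 12.6 kcal/mol above the separated molecules, in enthalpy at ωB97M-V/def2-TZVP//B3LYP-D3(BJ)/def2-SVP in the gas phase. Free energy brings a barrier of 26.4 kcal/mol above the separated molecules, in free energy (harmonic, 1 atm) at ωB97M-V/def2-TZVP//B3LYP-D3(BJ)/def2-SVP in the gas phase. The treatment of the low modes leads to a barrier of 27.3 kcal/mol above the separated molecules, in free energy (low modes after Grimme, 1 atm) at ωB97M-V/def2-TZVP//B3LYP-D3(BJ)/def2-SVP in the gas phase. The standard state is the remaining setting. With harmonic modes it yields a barrier of 24.6 kcal/mol above the separated molecules, in free energy (harmonic, 1 M) at ωB97M-V/def2-TZVP//B3LYP-D3(BJ)/def2-SVP in the gas phase. With the low modes treated as before it yields a barrier of 25.4 kcal/mol above the separated molecules, in free energy (low modes after Grimme, 1 M) at ωB97M-V/def2-TZVP//B3LYP-D3(BJ)/def2-SVP in the gas phase.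

Where does the count start? Two partners offer two zeros, the separated molecules and the complex that they form. The complex as zero gives a barrier of 24.4 kcal/mol above the complex of the two partners, in electronic energy at ωB97M-V/def2-TZVP//B3LYP-D3(BJ)/def2-SVP in the gas phase. In free energy the same zero carries a barrier of 24.5 kcal/mol above the complex of the two partners, in free energy (harmonic, 1 atm) at ωB97M-V/def2-TZVP//B3LYP-D3(BJ)/def2-SVP in the gas phase. In enthalpy it carries a barrier of 20.8 kcal/mol above the complex of the two partners, in enthalpy at ωB97M-V/def2-TZVP//B3LYP-D3(BJ)/def2-SVP in the gas phase.

The gap between the two zeros has a size of its own. Counted from the complex of the two partners the barrier in electronic energy at B3LYP-D3(BJ)/def2-SVP in the gas phase is 13.3 kcal/mol higher than counted from the separated molecules. Keep basis-set superposition in mind: with a double-zeta basis, partners that sit close use each other's basis functions, so the complex and the saddle point both come out a few kcal/mol too low relative to the separated molecules.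

Where, finally, does the step lead? The step has a -21.7 kcal/mol reaction energy between the minima at the two ends of the path, in electronic energy at ωB97M-V/def2-TZVP//B3LYP-D3(BJ)/def2-SVP in the gas phase. The same path shows a -22.1 kcal/mol reaction energy between the minima at the two ends of the path, in electronic energy at B3LYP-D3(BJ)/def2-SVP in the gas phase.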